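Which groups sit at the reacting atoms? In `CC(=O)[C:6]#[N+:3][O-:5]` the carbon C6 carries an acetyl group and is joined through N3 to the oxygen O5, which bears the formal negative charge. In `CS[C:2]#[CH:4]` the carbon C2 carries a methylthio group, while C4 carries only a hydrogen.

What has to happen to reach `CS[c:2]1[o:5][n:3][c:6](C(C)=O)[cH:4]1`? C6-C4 forms and O5-C2 forms, and the reacting atoms lie in a ring of five atoms at the transition state.

What would one expect for the height of the barrier? The forecaster reasoned that the acetyl group pulls electron density out of the three-atom partner and makes it the better acceptor. It reasoned that the sulfur lone pair pushes density toward C4, so that C4 should be the nucleophilic end meeting C6. The forecaster thought that C2 could bear developing positive character next to sulfur. This polarity match was expected to bring the barrier below that of an unsubstituted pair. The forecaster argued that the three-atom partner must still bend, so the barrier should not vanish.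

What would one expect for the energy released? The forecaster reasoned that pi bonds are traded for two sigma bonds and a stabilised ring, so the step should be strongly downhill.

From where is an energy counted? The convention comes in one sentence: barriers are counted from the separated molecules; unless something else is named they are given in electronic energy, in the gas phase, at ωB97M-V/def2-TZVP//B3LYP-D3(BJ)/def2-SVP.

How high is the saddle point? The calculation finds a barrier in electronic energy above the separated molecules at ωB97M-V/def2-TZVP//B3LYP-D3(BJ)/def2-SVP in the gas phase that comes to 9.9 kcal/mol. The blind forecast of 10.0 kcal/mol for the barrier in electronic energy above the separated molecules at ωB97M-V/def2-TZVP//B3LYP-D3(BJ)/def2-SVP in the gas phase was 0.1 kcal/mol too high, which counts as a hit.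

Where does the product lie? The computed result is a -88.1 kcal/mol reaction energy in electronic energy between the separate, relaxed molecules of the two sides at ωB97M-V/def2-TZVP//B3LYP-D3(BJ)/def2-SVP in the gas phase. On the reaction energy, the blind forecast of -75.0 kcal/mol for the reaction energy in electronic energy between the separate, relaxed molecules of the two sides at ωB97M-V/def2-TZVP//B3LYP-D3(BJ)/def2-SVP in the gas phase was 13.1 kcal/mol too high.

What do other levels give on the same geometries? Side by side, with the saddle point and the minima on both sides kept as optimised at B3LYP-D3(BJ)/def2-SVP, the barrier in electronic energy above the separated molecules in the gas phase comes to 1.3 kcal/mol at B3LYP-D3(BJ)/def2-SVP, -0.3 kcal/mol at B3LYP-D3(BJ)/6-31G(d), 8.9 kcal/mol at M06-2X/6-311+G(d,p), 7.4 kcal/mol at ωB97X-D/def2-SVP and 9.9 kcal/mol at ωB97M-V/def2-TZVP.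

How does each stand against the level of the geometry? Set against B3LYP-D3(BJ)/def2-SVP, B3LYP-D3(BJ)/6-31G(d)//B3LYP-D3(BJ)/def2-SVP lowers the barrier, counted from the separated molecules, by 1.6 kcal/mol, both in electronic energy in the gas phase. Set against B3LYP-D3(BJ)/def2-SVP, M06-2X/6-311+G(d,p)//B3LYP-D3(BJ)/def2-SVP raises the barrier, counted from the separated molecules, by 7.6 kcal/mol, both in electronic energy in the gas phase. Set against B3LYP-D3(BJ)/def2-SVP, ωB97X-D/def2-SVP//B3LYP-D3(BJ)/def2-SVP raises the barrier, counted from the separated molecules, by 6.1 kcal/mol, both in electronic energy in the gas phase.

What does a surrounding medium do? For toluene, going from the gas phase to a conductor-like polarizable continuum model of toluene at B3LYP-D3(BJ)/def2-SVP, in electronic energy, raises the barrier, counted from the separated molecules, by 1.7 kcal/mol. In the second model of that solvent, going from the gas phase to the SMD (solvation model based on density) continuum model of toluene at B3LYP-D3(BJ)/def2-SVP, in electronic energy, raises the barrier, counted from the separated molecules, by 2.1 kcal/mol. For acetonitrile, going from the gas phase to a conductor-like polarizable continuum model of acetonitrile at B3LYP-D3(BJ)/def2-SVP, in electronic energy, raises the barrier, counted from the separated molecules, by 3.1 kcal/mol. Going from the gas phase to the SMD (solvation model based on density) continuum model of acetonitrile at B3LYP-D3(BJ)/def2-SVP, in electronic energy, raises the barrier, counted from the separated molecules, by 3.2 kcal/mol.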